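`C[c:3]1[n:1][n:7][n:5](-c2ccccc2C=O)[n:6]1`

A methyl group sits on C3 and a benzene ring sits on N5, and these are the two groups on the five-membered ring of the starting molecule. That benzene ring carries an aldehyde group on the carbon next to the one bonded to N5. The molecule is `C[c:3]1[n:1][n:7][n:5](-c2ccccc2C=O)[n:6]1`. Its five-membered ring holds one carbon and four nitrogens. Going round the ring from C3, the atoms run N1, N7, N5, N6 and back to C3. C3 therefore has two nitrogen neighbours, N1 and N6, besides its methyl group. N5 has N7 and N6 as its neighbours in the ring, besides the benzene ring. N1, N6 and N7 carry no group at all.

In the reaction the ring opens at two places: C3-N1 breaks and N5-N7 breaks. N1 and N7 stay bonded to each other and leave as dinitrogen, `[N:1]#[N:7]`, in which N7-N1 is drawn as a triple bond. What remains is the open chain `C[C:3]#[N+:6][N-:5]c1ccccc1C=O`, with C3, N6 and N5 in a row. In this chain C3-N6 is drawn as a triple bond, N6 has a formal positive charge and N5 has a formal negative charge, so the product is neutral overall. The methyl group stays on C3, at one end of the chain. The benzene ring stays on N5, at the other end, and its aldehyde group is drawn the same on both sides of the reaction. Read from end to end, the product runs methyl group, C3, N6, N5, benzene ring.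

As drawn, this reaction is a loss of dinitrogen from a 2,5-disubstituted tetrazole to a nitrile imine; a card of that class is counted over 39 such reactions that we have computed ourselves, each with a path that joins its two ends; all of them have an acceptor group, an alkyl group or a substituted alkyl group as their varied group; of this reaction the same holds, and the card was counted without it. At ωB97M-V/def2-TZVP//B3LYP-D3(BJ)/def2-SVP in the gas phase, all energies are electronic; a barrier counts from the minimum at the reactant end of the path. The card's median barrier, 51.5 kcal/mol, serves as the estimate for this reaction; eight of ten of the card's barriers lie between 45.7 kcal/mol and 52.9 kcal/mol. The card's test on itself: each member is left out in turn and given the median of the others; the mean absolute error is 2.3 kcal/mol, and 79% of the estimates lie within two kcal/mol. Calculated, this reaction's barrier is 43.8 kcal/mol. This barrier lies under the lower end of the span in which eight of ten of the card's barriers lie. The estimate is 7.7 kcal/mol too high; this miss is larger than the card's mean error, 2.3 kcal/mol. At the saddle point, for C3-N1 eight of ten of the card's reactions have 1.78 Å to 1.83 Å; their median, the estimate, is 1.81 Å, and the calculation gives 1.76 Å, 0.05 Å from it; for N5-N7 eight of ten of the card's reactions have 2.13 Å to 2.26 Å; their median, the estimate, is 2.16 Å, and the calculation gives 2.20 Å, 0.04 Å from it. The saddle point is late, judged by how far the bond changes have come.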